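In `C[CH2:6][N:8](O)[CH:9]=[O:2]>>C[CH2:6][O:2]/[CH:9]=[N:8]/O`, the bond to be made is C6-O2 and the bond to be broken is C6-N8. In this step, as in every member of its class, a carbon-oxygen bond forms, a carbon-nitrogen bond breaks, a carbon-nitrogen single bond becomes a double bond and a carbon-oxygen double bond becomes a single bond; the members are steps that start from one molecule, all from two public data sets and recomputed here. The class takes in which changing bonds share an atom and leaves out all else in a structure; in size the members go up to 10 non-hydrogen atoms. The reactant, `C[CH2:6][N:8](O)[CH:9]=[O:2]`, is a formamide: its nitrogen N8 bears three groups, namely an ethyl group attached through its methylene carbon C6, a hydroxy group, and the formyl carbon C9. C9 carries one hydrogen and the doubly bonded oxygen O2. C6 carries two hydrogens and the methyl group, and it is a saturated carbon with four single bonds. N8 has no hydrogen, and no atom of the molecule carries a formal charge. The reacting atoms lie in an open chain in the reactant, with O2 at one end, then C9, then N8, and C6 at the other end, three bonds from O2. At the saddle point C6, N8, C9 and O2 form a ring of four atoms. The product, `C[CH2:6][O:2]/[CH:9]=[N:8]/O`, is new in two bonds: C6-O2, which ties the ethyl group to O2 as an ethoxy group on C9, and the N8-C9 double bond. C9 now bears the ethoxy oxygen O2, its hydrogen and the double bond to N8; N8 bears the hydroxy group and that double bond, and the ethoxy and hydroxy groups stand trans across it as drawn. B3LYP-D3(BJ)/def2-SVP for energies, geometries and harmonic frequencies alike, an ideal gas at 298.15 K and 1 atm; in this class one molecule passes through the saddle point, and barriers count from the minimum at the reactant end of the path. A free energy of activation holds more than the electronic barrier: the changes in zero-point energy and thermal enthalpy, and the entropy change times minus the temperature. This step's barrier: 69.1 kcal/mol in electronic energy, 66.3 kcal/mol in free energy; the correction is -2.8 kcal/mol. Taken alone the entropy term amounts to -0.3 kcal/mol; with one molecule, translation is kept and rotation nearly so, and what changes is vibration. Four in five of 111 counted steps of the class show a correction from -3.1 kcal/mol to -1.1 kcal/mol, median -2.3 kcal/mol; this step's correction lies inside that range. With 2.3 kcal/mol taken off, the electronic barrier met the barrier in free energy within 1.2 kcal/mol in at least four of five counted steps; the same serves for a further step of the class. On this step the rule predicts 66.8 kcal/mol, the calculation finds 66.3 kcal/mol, 0.5 kcal/mol away, inside the margin.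

How often such an estimate holds was counted on some computed cases of the class; for further cases it may hold less often.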